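Read from the drawing, `CC/[CH:7]=[N+:5](/C)[O-:9].FC(F)(F)C(F)(F)[CH:3]=[CH2:8]>>CC[C@H:7]1[N:5](C)[O:9][C@@H:3](C(F)(F)C(F)(F)F)[CH2:8]1` puts an ethyl group and a hydrogen on C7, a methyl group on N5 and a formal negative charge on O9, with N5 formally positive between them. On the other partner, C3 bears the pentafluoroethyl group and one hydrogen, while C8 is a bare methylene end. The step drawn here, read from left to right, is a 1,3-dipolar cycloaddition of a nitrone to an alkene. Two bonds form, C7-C8 and O9-C3, and they close a five-membered ring of C7, N5, O9, C3 and C8. The drawing has C7-N5 as a double bond on the left, and it drops to a single bond; C8-C3 drops to a single bond as well, and the formal charges on N5 and O9 are gone in the product. In the ring, the ethyl group stands on the carbon next to N5 and the pentafluoroethyl group on the carbon next to O9. The path treated here runs through the exo transition state, with pentafluoroethyl as the reference group, and its reacting atoms form a ring of five atoms.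

How high is the climb, and how much energy does the ring closure release? One would expect the strongly electron-withdrawing pentafluoroethyl group to lower the alkene's empty orbital and to make C8 more electrophilic. The forecaster reasoned that this should help C7 attack at C8 and bring the barrier below that of an unactivated alkene. It judged that an inductive fluoroalkyl group should activate less than a conjugating acceptor would. The forecaster reasoned as well that trading two pi bonds for two sigma bonds would release energy, and that losing the polar stabilisation of the dipole would temper that release.

For the energies that answer these questions, what follows is electronic energy at ωB97M-V/def2-TZVP on geometries from B3LYP-D3(BJ)/def2-SVP in the gas phase, with each barrier counted from the separated molecules, wherever nothing else is named. The calculation finds a 12.1 kcal/mol barrier at ωB97M-V/def2-TZVP//B3LYP-D3(BJ)/def2-SVP in the gas phase, in electronic energy, above the separated molecules. On the height of the saddle point, the blind forecast of 13.5 kcal/mol for the barrier in electronic energy above the separated molecules at ωB97M-V/def2-TZVP//B3LYP-D3(BJ)/def2-SVP in the gas phase came out 1.4 kcal/mol too high, which counts as a hit.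

The method is the next thing to vary. Keeping the structures of the saddle point and of the minima on both sides as B3LYP-D3(BJ)/def2-SVP gave them, the barrier in electronic energy above the separated molecules in the gas phase is 5.2 kcal/mol at B3LYP-D3(BJ)/def2-SVP, 6.5 kcal/mol at M06-2X/6-31G(d), 7.6 kcal/mol at ωB97X-D/def2-SVP and 12.1 kcal/mol at ωB97M-V/def2-TZVP. As a shift, in electronic energy in the gas phase, the change from B3LYP-D3(BJ)/def2-SVP to M06-2X/6-31G(d)//B3LYP-D3(BJ)/def2-SVP raises the barrier, counted from the separated molecules, by 1.3 kcal/mol. In the next comparison, in electronic energy in the gas phase, the change from B3LYP-D3(BJ)/def2-SVP to ωB97X-D/def2-SVP//B3LYP-D3(BJ)/def2-SVP raises the barrier, counted from the separated molecules, by 2.4 kcal/mol.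

Continuum solvent comes last. Going from the gas phase to a conductor-like polarizable continuum model of acetonitrile at B3LYP-D3(BJ)/def2-SVP, in electronic energy, raises the barrier, counted from the separated molecules, by 2.2 kcal/mol, and going from the gas phase to the SMD (solvation model based on density) continuum model of acetonitrile at B3LYP-D3(BJ)/def2-SVP, in electronic energy, raises the barrier, counted from the separated molecules, by 1.2 kcal/mol. Two further models complete the set. Going from the gas phase to a conductor-like polarizable continuum model of toluene at B3LYP-D3(BJ)/def2-SVP, in electronic energy, raises the barrier, counted from the separated molecules, by 1.2 kcal/mol, and going from the gas phase to the SMD (solvation model based on density) continuum model of toluene at B3LYP-D3(BJ)/def2-SVP, in electronic energy, raises the barrier, counted from the separated molecules, by 1.1 kcal/mol.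

The step leads to the isolated ring `CC[C@@H]1C[C@H](C(F)(F)C(F)(F)F)ON1C`. The path ends on a -30.0 kcal/mol reaction energy at ωB97M-V/def2-TZVP//B3LYP-D3(BJ)/def2-SVP in the gas phase, in electronic energy, between the minima at the two ends of the path. The same path also shows a -24.4 kcal/mol reaction energy at B3LYP-D3(BJ)/def2-SVP in the gas phase, in electronic energy, between the minima at the two ends of the path. The calculation also gives a -33.7 kcal/mol reaction energy at ωB97M-V/def2-TZVP//B3LYP-D3(BJ)/def2-SVP in the gas phase, in electronic energy, between the separate, relaxed molecules of the two sides. The blind forecast of -30.0 kcal/mol for the reaction energy in electronic energy between the separate, relaxed molecules of the two sides at ωB97M-V/def2-TZVP//B3LYP-D3(BJ)/def2-SVP in the gas phase came out 3.7 kcal/mol too high.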